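`[H]/N=[C:3](\N)[C:4](=O)/[N:7]=[CH:5]/C`

The ring of atoms in which the bonds change is, at the saddle point, a ring of five: C3, C4, N7, C5 and H5. The reaction is `[H]/N=[C:3](\N)[C:4](=O)/[N:7]=[CH:5]/C>>C[C-:5]=[N+:7]=[C:4]=O.[H]/N=[CH:3]\N`. What changes in this step is this: a carbon-hydrogen bond forms, a carbon-carbon bond breaks, a carbon-hydrogen bond breaks and a carbon-nitrogen single bond becomes a double bond; the class of this step holds steps that start from one molecule, taken from two public data sets and computed anew, that share one pattern of such changes with it. Membership goes by the changing bonds and by which of them share an atom, not by what else the molecule bears; the largest member has 9 non-hydrogen atoms. The reactant `[H]/N=[C:3](\N)[C:4](=O)/[N:7]=[CH:5]/C` is one open chain. C3 carries a doubly bonded nitrogen with its hydrogen and a singly bonded amino nitrogen, and it is singly bonded to C4. C4 is a carbonyl carbon, and it is singly bonded to N7. N7 is doubly bonded to C5, and C5 carries H5 and a methyl group. C5-H5 breaks, C3-H5 forms and C4-C3 breaks, which gives two molecules. C4-N7 rises to a double bond. One product, `[H]/N=[CH:3]\N`, has C3 bearing the former H5 beside its two nitrogens. The other, `C[C-:5]=[N+:7]=[C:4]=O`, has C4 doubly bonded both to N7 and to its oxygen, a formal positive charge on N7, and a formal negative charge on C5, which now bears the methyl group and no hydrogen. One level throughout, B3LYP-D3(BJ)/def2-SVP, gas phase, geometries and harmonic frequencies included; in this class one molecule passes through the saddle point; each barrier is taken from the minimum at the reactant end of the path. A barrier with zero-point energy is the electronic barrier plus the change in the energy that vibrations retain at absolute zero. With zero-point energy the barrier of this step reads 73.1 kcal/mol, in electronic energy 77.6 kcal/mol: they differ by the correction, -4.5 kcal/mol. In the 38 steps counted for this class the median correction is -5.7 kcal/mol, four in five from -6.3 kcal/mol to -3.9 kcal/mol; this step's correction lies inside that range. On a further step of the class take 5.7 kcal/mol off the electronic barrier and keep a margin of 1.8 kcal/mol: that held in at least four of five counted steps. Applied here the rule yields 71.9 kcal/mol, the calculation 73.1 kcal/mol; that leaves 1.2 kcal/mol, which is inside the margin.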